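We begin at the reactant end of the path, and the whole step goes on the board: `CCC(=O)[C@H:6]1[CH:7]=[C:5](C(F)(F)F)[O:9]1>>CCC(=O)/[CH:6]=[CH:7]/[C:5](C(F)(F)F)=[O:9]`. As drawn, from left to right, this step is a four-electron ring opening of a 2H-oxete.

Let us read the left side slowly. The molecule has a four-membered ring. Its members are O9, C6, C7 and C5. C6 carries one hydrogen and the propanoyl group, whose carbonyl stands outside the ring. C5 carries the trifluoromethyl group. C7 carries one hydrogen and is joined to C5 by the ring's double bond. O9 is bonded to both C5 and C6.

Now the right side. The ring is gone and we have an open chain: the propanoyl carbonyl, then C6, C7 and C5, with the trifluoromethyl group on C5 and O9 as a ketone oxygen on C5. The double bond between C6 and C7 is drawn trans.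

Comparing the two drawings, we see that O9-C6 breaks. C7-C6 rises to a double bond. C5-C7 drops to a single bond. O9-C5 rises to a double bond.

To follow this along the path, we fix our terms on the board. What follows is electronic energy at B3LYP-D3(BJ)/def2-SVP in the gas phase, with each barrier counted from the minimum at the reactant end of the path, wherever nothing else is named. Also, by bond order is meant the Wiberg bond order in the IAO basis.

We put our eye on O9-C6, the bond that breaks. In the calculation, the point at 22% of the stretch of the path in which the bonds change has an electronic energy at B3LYP-D3(BJ)/def2-SVP in the gas phase of 18.0 kcal/mol above the minimum at the reactant end of the path, with 1.76 Å for O9-C6 (bond order 0.78).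

Our attention turns to the top of the climb. Where does the transition state lie? The transition state is reached at 52% of the stretch of the path in which the bonds change. How high is that saddle point? The climb comes out as a barrier that comes to 24.7 kcal/mol above the minimum at the reactant end of the path, in electronic energy at B3LYP-D3(BJ)/def2-SVP in the gas phase, and beside it stands a barrier that comes to 28.2 kcal/mol above the minimum at the reactant end of the path, in electronic energy at ωB97M-V/def2-TZVP//B3LYP-D3(BJ)/def2-SVP in the gas phase.

How far has the bond change come at the saddle point? Judged by how far the bond change has come at the transition state, 46% (under 40% early, over 60% late), the transition state is central; the per cent of the stretch says where it lies on the way, which is another measure. And O9-C6: by what point of the stretch has it made its change? O9-C6 has made half of its change by 55% of the stretch of the path in which the bonds change. The path runs in one stage.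

Now we go over the top and look at O9-C6 again. Along the computed path, the point at 98% of the stretch of the path in which the bonds change has an electronic energy at B3LYP-D3(BJ)/def2-SVP in the gas phase of 9.0 kcal/mol above the minimum at the reactant end of the path, with 2.28 Å for O9-C6 (bond order 0.12). From the point at 98% of that stretch the energy has 37.4 kcal/mol yet to fall to the minimum at the product end of the path. The step as a whole has a reaction energy of -28.4 kcal/mol between the minima at the two ends of the path, in electronic energy at B3LYP-D3(BJ)/def2-SVP in the gas phase.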